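Bonds to make and break, read off the labels of `[H]/N=[C:1](C)\[CH:4]=[CH:8]/[O:9]C>>[H]/N=[C:1](/C)[O:9]C.[CH:8]#[CH:4]`: C1-O9 forms, C1-C4 breaks and C8-O9 breaks. A carbon-oxygen bond forms, a carbon-carbon bond breaks, a carbon-oxygen bond breaks and a carbon-carbon double bond becomes a triple bond: this step and the other members of its class, steps that start from one molecule, taken from a public data set and computed anew, share this pattern of bonds. In the steps of one class the same bonds change and the same ones share an atom; the members have at most 10 non-hydrogen atoms.

Note to self, the drawing of the start: one open chain, with no ring anywhere. C1 is an imine carbon, with a double bond to a nitrogen that carries one hydrogen, a methyl group as its second substituent and C4 as its third. C4 and C8 are the two carbons of a carbon-carbon double bond, and each has one hydrogen. C8 also holds O9, and O9 carries a methyl group: an enol ether end. Across that double bond, C1 and O9 are drawn cis. Across the imine double bond, the N-H hydrogen is drawn cis to C4. The atoms to watch are C1, C4, C8 and O9, and at the saddle point they form a ring of four atoms.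

One molecule goes in and two come out. One product is an imidate: C1 now bears the nitrogen, the methyl group and O9, with O9 drawn cis to the N-H hydrogen. The other product is ethyne, made of C4 and C8 with one hydrogen each, where C8-C4 rises to a triple bond.

In this class one molecule passes through the saddle point; level, geometries and harmonic frequencies: B3LYP-D3(BJ)/def2-SVP; an ideal gas, 298.15 K, 1 atm; barriers count from the minimum at the reactant end of the path. From electronic to Gibbs free energy a barrier adds three changes: zero-point energy, thermal enthalpy, and entropy times minus the temperature. -3.0 kcal/mol: that is the correction of this step, whose barrier is 96.5 kcal/mol in electronic energy and 93.5 kcal/mol in free energy. -3.0 kcal/mol is the median correction over 78 of the class's steps, and -4.5 kcal/mol to -2.0 kcal/mol holds four in five of them; the step told here lies inside that range. The rule to carry over: electronic barrier less 3.0 kcal/mol gives the barrier in free energy, within 1.5 kcal/mol for at least four in five counted steps. On this step the rule predicts 93.5 kcal/mol, the calculation finds 93.5 kcal/mol, 0.0 kcal/mol away, inside the margin.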